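`C[CH2:8][OH:7].CC(C)(CC#N)[CH:6]=[O:1]`

The bonds to be made are H8-C6 and H7-O1, and the bonds to be broken are H8-C8 and O7-H7, in the reaction `C[CH2:8][OH:7].CC(C)(CC#N)[CH:6]=[O:1]>>C[CH:8]=[O:7].CC(C)(CC#N)[CH2:6][OH:1]`. As drawn, from left to right, this step is an uncatalysed transfer of two hydrogens from an alcohol to a carbonyl group.

In the alcohol `C[CH2:8][OH:7]`, C8 carries H8, O7 carries H7, and C8 is bonded to O7 and to a methyl group. In the partner `CC(C)(CC#N)[CH:6]=[O:1]`, C6 is double-bonded to O1 and bears one hydrogen of its own; its other neighbour is a carbon with two methyl groups and a methylene group bonded to the cyano group. H8 has to pass from C8 to C6, and H7 from O7 to O1. C8-O7 rises to a double bond in `CC=O`, and C6-O1 drops to a single bond in `CC(C)(CO)CC#N`. The cyano group keeps its bonds as drawn.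

Two things are open about this step: where its transition state lies, and whether the bonds change together or one after the other. The setting, unless another is named: electronic energy, B3LYP-D3(BJ)/def2-SVP, the gas phase, with a barrier measured from the complex of the two partners. The bond orders are of Wiberg's kind, in the IAO basis and the charges are IAO charges.

Where, then, does the transition state lie along the path? The transition state lies at 48% of the stretch of the path in which the bonds change. Early or late is judged here by the bond orders: on average the four forming and breaking bonds have come 48% of their way at the transition state (early under 40%, late over 60%), which makes it central; the place on the way, in per cent of the stretch, is a second measure. The atoms to read there are H8, with its two bonds to C8 and C6, and H7, with its two bonds to O7 and O1. Once 48% of the stretch of the path in which the bonds change lies behind, the electronic energy at B3LYP-D3(BJ)/def2-SVP in the gas phase has come to 26.0 kcal/mol above the complex of the two partners; H8-C6 measures 1.33 Å (bond order 0.49), H7-O1 measures 1.25 Å (0.38), H8-C8 measures 1.36 Å (0.44), O7-H7 measures 1.14 Å (0.49). The height of this transition state comes out as a 26.0 kcal/mol barrier at B3LYP-D3(BJ)/def2-SVP in the gas phase, in electronic energy, above the complex of the two partners, and beside it stands a 30.2 kcal/mol barrier at ωB97M-V/def2-TZVP//B3LYP-D3(BJ)/def2-SVP in the gas phase, in electronic energy, above the complex of the two partners.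

Do H8-C8 and O7-H7 change together or one after the other? Along the path H8-C8 and O7-H7 change together. For the two bonds to H8, at the transition state, H8-C8 and H8-C6 are about equally far along, and for the two bonds to H7, H7-O1 and O7-H7 are about equally far along at the transition state.

Where on the stretch does each of the two breaking bonds reach its midway mark? H8-C8 is half changed at 47% of the stretch of the path in which the bonds change, and O7-H7 is half changed at 50% of that stretch. And the two new bonds, H8-C6 and H7-O1? H8-C6 is half changed at 47% of that stretch, and H7-O1 is half changed at 50% of that stretch. Along the path the bonds change in one stage.

The path then leads on to a point where H8 and H7 are to be read once more, now on the side of C6 and O1. Once 77% of the stretch of the path in which the bonds change lies behind, the electronic energy at B3LYP-D3(BJ)/def2-SVP in the gas phase has come to 10.3 kcal/mol above the complex of the two partners; H8-C6 measures 1.11 Å (bond order 0.85), H7-O1 measures 0.99 Å (0.72), H8-C8 measures 1.72 Å (0.09), O7-H7 measures 1.51 Å (0.15). The path goes on beyond the point at 77% of that stretch: the energy there is still 14.9 kcal/mol above the minimum at the product end of the path. Over the step as drawn, the calculation finds a -4.6 kcal/mol reaction energy at B3LYP-D3(BJ)/def2-SVP in the gas phase, in electronic energy, between the minima at the two ends of the path.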